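`CC(C)[C:1](=O)[O:8]/[C:7](C)=[CH:2]\[C:3](C(F)(F)F)=[O:9]`

What does exchanging the isopropyl group on C1 for a 2-fluorophenyl ring do to the shift of the acyl group from O8 to O9? In both reactants C1 is the acyl carbon, bound to O8. O8 sits on C7, which bears a methyl group and is joined to C2. C2 is joined to C3, which bears a trifluoromethyl group and the carbonyl oxygen O9. The isopropyl member runs `CC(C)[C:1](=O)[O:8]/[C:7](C)=[CH:2]\[C:3](C(F)(F)F)=[O:9]>>CC(C)[C:1](=O)[O:9]/[C:3](C(F)(F)F)=[CH:2]\[C:7](C)=[O:8]` and the 2-fluorophenyl member runs `C/[C:7](=[CH:2]/[C:3](C(F)(F)F)=[O:9])[O:8][C:1](=O)c1ccccc1F>>C[C:7](/[CH:2]=[C:3](/C(F)(F)F)[O:9][C:1](=O)c1ccccc1F)=[O:8]`. O9-C1 forms and O8-C1 breaks. The varied group therefore sits directly on an atom that changes both of these bonds.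

From the structures one would expect the isopropyl group to make C1 less electrophilic by donation, and the forecaster reasoned that it would also obstruct the geometry at C1. The forecaster expected the 2-fluorophenyl ring to pull in two directions. Its conjugation with the carbonyl should be partly given up as C1 pyramidalizes, which would raise the barrier. Withdrawal by the ring and its fluorine should make C1 more electrophilic and should stabilize the charge on the acyl oxygen. The flat ring was thought to obstruct C1 less than a branched alkyl group. The forecaster concluded that these effects would outweigh the lost conjugation and give the 2-fluorophenyl member the lower barrier, and it reasoned that the opposing effects would partly cancel in the gap between the members.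

Unless something else is named, an energy here is an electronic energy at ωB97M-V/def2-TZVP on geometries from B3LYP-D3(BJ)/def2-SVP in the gas phase, and a barrier is counted from the reactant at its lowest located minimum. On the direction of the effect, the blind forecast that the 2-fluorophenyl member would have the lower barrier does not hold: the barrier in electronic energy above the reactant at its lowest located minimum at ωB97M-V/def2-TZVP//B3LYP-D3(BJ)/def2-SVP in the gas phase for the 2-fluorophenyl member, 16.2 kcal/mol, is higher than that for the isopropyl member, 14.7 kcal/mol. The blind forecast of 1.5 kcal/mol for the gap by which the 2-fluorophenyl member would lie below the other, both barriers taken in electronic energy above the reactant at its lowest located minimum at ωB97M-V/def2-TZVP//B3LYP-D3(BJ)/def2-SVP in the gas phase, came out 3.0 kcal/mol too large. In the calculation, the barrier in electronic energy above the reactant at its lowest located minimum at ωB97M-V/def2-TZVP//B3LYP-D3(BJ)/def2-SVP in the gas phase of the isopropyl member lies 1.5 kcal/mol below that of the 2-fluorophenyl member.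

Now the transition states. By bond order is meant the Wiberg bond order in the IAO basis, by charge the IAO charge, at B3LYP-D3(BJ)/def2-SVP. Starting with the bond that forms on C1, the optimised structures show that O9-C1 at the transition state of the 2-fluorophenyl member, 1.76 Å, is shorter than that bond at the transition state of the isopropyl member, 1.81 Å. For the breaking bond, O8-C1 at the transition state of the isopropyl member, 1.82 Å, is longer than that bond at the transition state of the 2-fluorophenyl member, 1.77 Å. Within each member the two bonds can be set side by side: O9-C1 at the transition state of the 2-fluorophenyl member, 1.76 Å, and O8-C1, 1.77 Å, are about the same, and O9-C1 at the transition state of the isopropyl member, 1.81 Å, and O8-C1, 1.82 Å, are about the same. The transition state is central in both members.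

At the migrating carbon, the charge on C1 at the transition state of the 2-fluorophenyl member, 0.54 e, and that at the transition state of the isopropyl member, 0.54 e, are about the same. On the departing oxygen, the charge on O8 at the transition state of the 2-fluorophenyl member, -0.37 e, is more positive than that at the transition state of the isopropyl member, -0.40 e. The charges on the incoming oxygen are -0.37 e on O9 at the transition state of the 2-fluorophenyl member and -0.39 e on O9 at the transition state of the isopropyl member.

At the end of the step the acyl group stands on O9, and the reaction energy in electronic energy between the separate, relaxed molecules of the two sides at ωB97M-V/def2-TZVP//B3LYP-D3(BJ)/def2-SVP in the gas phase for the 2-fluorophenyl member, 0.3 kcal/mol, and that for the isopropyl member, -0.1 kcal/mol, are about the same. For comparison, the barrier in electronic energy above the reactant at its lowest located minimum at B3LYP-D3(BJ)/def2-SVP in the gas phase for the 2-fluorophenyl member, 13.8 kcal/mol, is higher than that for the isopropyl member, 12.4 kcal/mol.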